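Look at the groups that sit on the reacting atoms in `C(O)(=O)[CH:7][C@H]1C=C(C(=O)O)CCC1.c1cc(ccc1)S(=O)([CH:8]=[CH2:6])=O>>C1C(C(=O)O)=C[C@H]([C@H:7](C(O)=O)[CH2:6][CH:8]S(=O)(=O)c2ccccc2)CC1`. What does C7 carry? It is the radical carbon of the substrate, and it bears a carboxylic acid group and a bond to a ring carbon. That ring carbon stands next to a ring alkene, and the other alkene carbon bears a second carboxylic acid group. The ring itself is six-membered. Now the phenyl vinyl sulfone: what sits on its double bond? C8 carries the sulfonyl group with its phenyl ring, and C6 is the methylene end. Which bonds change? One bond forms, C7-C6, and C6-C8 turns into a single bond. In the product, C8 is the radical carbon, bonded to sulfur. The drawing shows an addition of a carbon radical to an alkene that bears an acceptor group.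

So how close are C7 and C6 in the transition structure, and what has become of the double bond there? The computed structure shows a C7-C6 length of 2.21 Å in the transition structure and C6-C8 measuring 1.36 Å at the transition state. What do you compare that second length with? The calculation returns C6-C8 of length 1.32 Å at the reactant end of the path and C6-C8 measuring 1.49 Å at the product end. And how long is C7-C6 as a finished bond? You read C7-C6 measuring 1.55 Å at the end of the path.

Now you can ask about energy, and for that you need to know that gas-phase electronic energy is meant, measured from the complex of both partners. The neural network potential OrbMol v2 gave energies and coordinates. How high is the step? This addition has a 9.6 kcal/mol barrier. And where does it finish? You arrive at a -17.8 kcal/mol reaction energy, between the two end minima. One conformer and arrangement of the partners was followed, and a lower one may exist. The potential imitates ωB97M-V with def2-TZVPD.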